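`CC(=O)[C@@H:9]([O:3][C:5](C)=[O:8])[CH2:2]C(C)C`

How high is the barrier of this step, and which number do I quote when several are on offer?

Start with the groups on the reacting atoms. C9 carries an acetyl group and the ester oxygen O3, and O3 leads on to C5, which holds the carbonyl oxygen O8 and a methyl group. The neighbour C2 carries H2 and an isopropyl group. The step as drawn is `CC(=O)[C@@H:9]([O:3][C:5](C)=[O:8])[CH2:2]C(C)C>>C[C:5]([OH:8])=[O:3].CC(=O)/[CH:9]=[CH:2]/C(C)C`.

As drawn, from left to right, this step is an ester pyrolysis (syn elimination of an acid from a carboxylic or carbonic ester).

The new bond H2-O8 forms, while H2-C2 and C9-O3 break. C2-C9 rises to a double bond, O3-C5 rises to a double bond, and C5-O8 drops to a single bond. At the transition state the reacting atoms form a ring of six atoms.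

The forecaster pictured C9 taking on some positive character as C9-O3 stretches. The neighbouring acetyl group should resist that charge and push the barrier up. The forming double bond C2-C9 should gain some stabilisation from conjugation with that same carbonyl, late on the path. The forecaster reasoned from these two pulls to a figure for the barrier. The forecaster reasoned that the two products would lose bond strength overall, so the step should be uphill in electronic energy. It reasoned that conjugation in the product would temper this slightly.

Now for numbers, and first the convention: the level is ωB97M-V/def2-TZVP//B3LYP-D3(BJ)/def2-SVP in the gas phase, the energies are given in electronic energy and a barrier is counted from the reactant at its lowest located minimum, unless something else is named. The saddle point stands at a barrier that comes to 52.2 kcal/mol above the reactant at its lowest located minimum, in electronic energy at ωB97M-V/def2-TZVP//B3LYP-D3(BJ)/def2-SVP in the gas phase.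

The blind forecast of 46.0 kcal/mol for the barrier in electronic energy above the reactant at its lowest located minimum at ωB97M-V/def2-TZVP//B3LYP-D3(BJ)/def2-SVP in the gas phase lies 6.2 kcal/mol under the calculated value.

That is one number among several for the same saddle point. Next on the ladder stands a barrier that comes to 47.8 kcal/mol above the reactant at its lowest located minimum, in electronic energy with zero-point energy at ωB97M-V/def2-TZVP//B3LYP-D3(BJ)/def2-SVP in the gas phase.

The enthalpy of activation is the heat content of the saddle point minus that of the reactant, with vibrational and thermal energy counted on top of the electronic energy. For this step the calculation reports a barrier that comes to 47.8 kcal/mol above the reactant at its lowest located minimum, in enthalpy at ωB97M-V/def2-TZVP//B3LYP-D3(BJ)/def2-SVP in the gas phase.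

Free energy comes next, with a barrier that comes to 48.0 kcal/mol above the reactant at its lowest located minimum, in free energy (harmonic, 1 atm) at ωB97M-V/def2-TZVP//B3LYP-D3(BJ)/def2-SVP in the gas phase. A different treatment of the low modes gives a barrier that comes to 47.8 kcal/mol above the reactant at its lowest located minimum, in free energy (low modes after Grimme, 1 atm) at ωB97M-V/def2-TZVP//B3LYP-D3(BJ)/def2-SVP in the gas phase. The standard state is the remaining choice, and it brings a barrier that comes to 48.0 kcal/mol above the reactant at its lowest located minimum, in free energy (harmonic, 1 M) at ωB97M-V/def2-TZVP//B3LYP-D3(BJ)/def2-SVP in the gas phase. Making both choices at once leads to a barrier that comes to 47.8 kcal/mol above the reactant at its lowest located minimum, in free energy (low modes after Grimme, 1 M) at ωB97M-V/def2-TZVP//B3LYP-D3(BJ)/def2-SVP in the gas phase.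

The zero can move as well, and the calculation then shows a barrier that comes to 50.0 kcal/mol above the minimum at the reactant end of the path, in electronic energy at ωB97M-V/def2-TZVP//B3LYP-D3(BJ)/def2-SVP in the gas phase.

Where does the step lead? The path ends with a reaction energy of -0.2 kcal/mol between the minima at the two ends of the path, in electronic energy at B3LYP-D3(BJ)/def2-SVP in the gas phase. A second entry is a reaction energy of 2.7 kcal/mol between the minima at the two ends of the path, in electronic energy at ωB97M-V/def2-TZVP//B3LYP-D3(BJ)/def2-SVP in the gas phase. The step also has a reaction energy of 15.1 kcal/mol between the separate, relaxed molecules of the two sides, in electronic energy at ωB97M-V/def2-TZVP//B3LYP-D3(BJ)/def2-SVP in the gas phase.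

The blind forecast of 9.0 kcal/mol for the reaction energy in electronic energy between the separate, relaxed molecules of the two sides at ωB97M-V/def2-TZVP//B3LYP-D3(BJ)/def2-SVP in the gas phase lies 6.1 kcal/mol under the calculated value.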